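Two groups flank the reacting atoms in this case. In the azide `N#CC[N:3]=[N+:6]=[N-:2]`, N3 carries a cyanomethyl group, N6 stands in the middle of the three nitrogens, and N2 is the terminal atom with nothing further attached. In the alkyne `Clc1ccc(C[C:4]#[CH:9])cc1`, C4 carries a chlorobenzyl group through a methylene carbon, while C9 carries hydrogen. Each molecule therefore brings one reacting end with a group on it and one end free of any group.

Two pairings of these ends are open. One pairing is `N#CC[N:3]=[N+:6]=[N-:2].Clc1ccc(C[C:4]#[CH:9])cc1>>N#CC[n:3]1[n:6][n:2][c:4](Cc2ccc(Cl)cc2)[cH:9]1`: N3-C9 and N2-C4 form, and the substituted carbon lands at the terminal nitrogen. In its product `N#CC[n:3]1[cH:9][c:4](Cc2ccc(Cl)cc2)[n:2][n:6]1`, a ring of five atoms, C9 stands between N3 and C4, and the two groups sit on ring atoms that are not bonded to each other. The other pairing is `N#CC[N:3]=[N+:6]=[N-:2].Clc1ccc(C[C:4]#[CH:9])cc1>>N#CC[n:3]1[n:6][n:2][cH:9][c:4]1Cc1ccc(Cl)cc1`: N3-C4 and N2-C9 form, and the substituted carbon lands at the substituted nitrogen. In its product `N#CC[n:3]1[n:6][n:2][cH:9][c:4]1Cc1ccc(Cl)cc1`, N3 and C4 are bonded to each other, and the cyanomethyl and chlorobenzyl groups stand on adjacent ring atoms. The two routes go by these names: the substituted carbon at terminal nitrogen path and the substituted carbon at substituted nitrogen path.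

What would the drawn structures lead one to expect? The forecaster reasoned that the cyano group would pull some electron density from the azide and that the benzyl group would make the alkyne a mild donor. It reasoned that the filled orbital of the alkyne would be a bit larger on C9, and that this would pair N2 with C9. The forecaster judged that this orbital preference would be weak. The forecaster argued that the cyanomethyl and benzyl groups would have to approach each other if C4 were to bond to N3, and that the two groups would stay apart if C4 were to bond to N2. The forecaster expected that the cost of that approach would outweigh the orbital bias, and that the substituted carbon at terminal nitrogen path would have the lower barrier.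

Now the barriers. Unless something else is named, barriers are counted from the separated molecules and given in electronic energy, in the gas phase, at ωB97M-V/def2-TZVP//B3LYP-D3(BJ)/def2-SVP. The blind forecast that the substituted carbon at terminal nitrogen path would have the lower barrier does not hold: the barrier in electronic energy above the separated molecules at ωB97M-V/def2-TZVP//B3LYP-D3(BJ)/def2-SVP in the gas phase on the substituted carbon at terminal nitrogen path, 19.5 kcal/mol, is higher than that on the substituted carbon at substituted nitrogen path, 16.2 kcal/mol.

In the calculation, the substituted carbon at substituted nitrogen path is favoured over the substituted carbon at terminal nitrogen path, of the paths computed, and the barrier in electronic energy above the separated molecules at ωB97M-V/def2-TZVP//B3LYP-D3(BJ)/def2-SVP in the gas phase of the substituted carbon at terminal nitrogen path lies 3.3 kcal/mol above that of the substituted carbon at substituted nitrogen path. As for the size of that gap, the blind forecast of 1.2 kcal/mol for the gap by which the substituted carbon at terminal nitrogen path would lie below the other, both barriers taken in electronic energy above the separated molecules at ωB97M-V/def2-TZVP//B3LYP-D3(BJ)/def2-SVP in the gas phase, came out 4.5 kcal/mol too large.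

How do the two transition states compare in structure? Bond orders are Wiberg bond orders in the IAO basis and charges are IAO charges, at B3LYP-D3(BJ)/def2-SVP. The transition state is early in both paths. The two paths are about the same in the mean share of their change in bond order that the two forming bonds have made, the charge on N3 and the charge on N2, all at the transition state.

Where the two paths part is the balance between their two forming bonds. The synchronicity at the transition state of the substituted carbon at substituted nitrogen path, 0.87, is smaller than that at the transition state of the substituted carbon at terminal nitrogen path, 0.98. For the substituted carbon at terminal nitrogen path the balance can be named bond by bond: N2-C4 and N3-C9 are about equally far along at the transition state of the substituted carbon at terminal nitrogen path.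

The alkyne carbons give a further view of the two saddle points. One optimised structure has 0.02 e on C4 at the transition state of the substituted carbon at substituted nitrogen path beside -0.22 e on C9. Its counterpart shows -0.03 e on C4 at the transition state of the substituted carbon at terminal nitrogen path beside -0.19 e on C9.

The end of each path is the product drawn above. The reaction energy in electronic energy between the separate, relaxed molecules of the two sides at ωB97M-V/def2-TZVP//B3LYP-D3(BJ)/def2-SVP in the gas phase on the substituted carbon at terminal nitrogen path, -74.3 kcal/mol, is higher than that on the substituted carbon at substituted nitrogen path, -77.0 kcal/mol.

One further pair of barriers remains to be set beside the first. The barrier in electronic energy above the separated molecules at B3LYP-D3(BJ)/def2-SVP in the gas phase on the substituted carbon at terminal nitrogen path, 13.4 kcal/mol, is higher than that on the substituted carbon at substituted nitrogen path, 9.3 kcal/mol.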